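Two bonds have to be made in `CC/[CH:8]=[CH:2]/[CH:1]=[CH2:7].C[C:4](C(=O)C(F)(F)F)=[CH2:3]>>CC[C@H:8]1[CH:2]=[CH:1][CH2:7][C@@:4](C)(C(=O)C(F)(F)F)[CH2:3]1`: C7-C4 and C8-C3. No bond is drawn as broken outright. C2-C8 drops to a single bond, C7-C1 drops to a single bond, C4-C3 drops to a single bond, and C1-C2 rises to a double bond. C7 is joined to C4 and C8 to C3, so a ring of six carbon atoms closes. As drawn, from left to right, this step is a Diels-Alder reaction.

How high is the barrier of this step, and how many numbers can stand for it? The saddle point in question is the endo one, and its reacting atoms form a ring of six atoms. The setting, unless another is named: electronic energy, ωB97M-V/def2-TZVP//B3LYP-D3(BJ)/def2-SVP, the gas phase, with a barrier measured from the separated molecules. For this saddle point the calculation finds a 15.9 kcal/mol barrier at ωB97M-V/def2-TZVP//B3LYP-D3(BJ)/def2-SVP in the gas phase, in electronic energy, above the separated molecules.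

What happens to this number when the kind of energy changes? Zero-point energy brings a 17.7 kcal/mol barrier at ωB97M-V/def2-TZVP//B3LYP-D3(BJ)/def2-SVP in the gas phase, in electronic energy with zero-point energy, above the separated molecules. Enthalpy brings a 16.9 kcal/mol barrier at ωB97M-V/def2-TZVP//B3LYP-D3(BJ)/def2-SVP in the gas phase, in enthalpy, above the separated molecules. Free energy comes out as a 31.5 kcal/mol barrier at ωB97M-V/def2-TZVP//B3LYP-D3(BJ)/def2-SVP in the gas phase, in free energy (harmonic, 1 atm), above the separated molecules.

What does the treatment of low modes do to that free energy? After Grimme, each vibration's entropy lies between that of a harmonic oscillator and that of a free rotor, a soft vibration lying near the rotor and a stiff one near the oscillator, while zero-point energy and enthalpy stay harmonic. Computed this way, the saddle point stands at a 32.2 kcal/mol barrier at ωB97M-V/def2-TZVP//B3LYP-D3(BJ)/def2-SVP in the gas phase, in free energy (low modes after Grimme, 1 atm), above the separated molecules.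

And what does the standard state do? The harmonic treatment, taken at the other standard state, has a 29.6 kcal/mol barrier at ωB97M-V/def2-TZVP//B3LYP-D3(BJ)/def2-SVP in the gas phase, in free energy (harmonic, 1 M), above the separated molecules. The treatment of low modes has a 30.3 kcal/mol barrier at ωB97M-V/def2-TZVP//B3LYP-D3(BJ)/def2-SVP in the gas phase, in free energy (low modes after Grimme, 1 M), above the separated molecules.

From where is the barrier counted? Every number so far starts at the separated molecules. The calculation also places the saddle point at a 16.6 kcal/mol barrier at ωB97M-V/def2-TZVP//B3LYP-D3(BJ)/def2-SVP in the gas phase, in electronic energy, above the complex of the two partners. The harmonic free energy shows a 21.1 kcal/mol barrier at ωB97M-V/def2-TZVP//B3LYP-D3(BJ)/def2-SVP in the gas phase, in free energy (harmonic, 1 atm), above the complex of the two partners. With the low modes treated after Grimme, the same zero gives a 19.8 kcal/mol barrier at ωB97M-V/def2-TZVP//B3LYP-D3(BJ)/def2-SVP in the gas phase, in free energy (low modes after Grimme, 1 atm), above the complex of the two partners.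

How far apart do the two zeros lie for the method that supplied the geometries? Counted from the complex of the two partners the barrier in electronic energy at B3LYP-D3(BJ)/def2-SVP in the gas phase is 2.8 kcal/mol higher than counted from the separated molecules. Keep basis-set superposition in mind: with a double-zeta basis, partners that sit close use each other's basis functions, so the complex and the saddle point both come out a few kcal/mol too low relative to the separated molecules.

Where does the step lead? The path ends with a reaction energy of -36.2 kcal/mol at ωB97M-V/def2-TZVP//B3LYP-D3(BJ)/def2-SVP in the gas phase, in electronic energy, between the minima at the two ends of the path. The geometry method has a reaction energy of -31.9 kcal/mol at B3LYP-D3(BJ)/def2-SVP in the gas phase, in electronic energy, between the minima at the two ends of the path.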